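Two molecules react, and the drawing shows what sits on and next to the reacting atoms: `[H]/[N:4]=[C:1](\C)N(C)O.O[CH2:6][CH3:9]>>O[CH:6]=[CH2:9].CN(O)[CH:1](C)[NH2:4]`. A carbon-hydrogen bond forms, a hydrogen-nitrogen bond forms, two carbon-hydrogen bonds break, a carbon-carbon single bond becomes a double bond and a carbon-nitrogen double bond becomes a single bond: this pattern the step shares with the other members of its class, steps that start from two molecules, all from a public data set, all recomputed alike. Of a structure only the changing bonds, and which of them have an atom in common, decide on membership; 9 non-hydrogen atoms is the largest member's size. In the molecule with the carbon-nitrogen double bond, C1 carries a methyl group and a further nitrogen, and that further nitrogen bears a methyl group and a hydroxyl group. N4, at the other end of the double bond, carries a single hydrogen. The partner is ethanol: C6 bears the hydroxyl group and two hydrogens, one of them H6, and C9 is the methyl carbon, with H9 among its three hydrogens. The reacting atoms are neighbours within each molecule: C1 is bonded to N4, and C6 is bonded to C9. On the ethanol side, C6-H6 and C9-H9 break. On the other side, H6-C1 and H9-N4 form. At the saddle point the reacting atoms form a ring of six atoms: C1, N4, H9, C9, C6 and H6. C6-C9 rises to a double bond, and C1-N4 drops to a single bond. The products are an enol, with the hydroxyl group and one hydrogen on C6 and two hydrogens on C9, and an amine in which C1 bears the former H6, the methyl group and two nitrogens, while N4 holds the former H9 and its own hydrogen. The geometries come from B3LYP-D3(BJ)/def2-SVP; the barriers, electronic energies in the gas phase, count from the separated molecules. +9.5 kcal/mol: by so much this step's barrier moves from B3LYP-D3(BJ)/def2-SVP, 50.5 kcal/mol, to ωB97M-V/def2-TZVP, 60.0 kcal/mol. In its class, 54 steps computed alike, the same change comes to +9.5 kcal/mol in the median and to between +8.4 kcal/mol and +11.5 kcal/mol in eight of ten: this step lies inside that span. For a next step computed alike expect the barrier at ωB97M-V/def2-TZVP within 2.0 kcal/mol of its barrier at B3LYP-D3(BJ)/def2-SVP plus the class's median: eight of ten or more of the counted steps lay inside. This step's own barriers, 50.5 kcal/mol at B3LYP-D3(BJ)/def2-SVP and 60.0 kcal/mol at ωB97M-V/def2-TZVP, differ by 9.5 kcal/mol; adding the median gives 60.0 kcal/mol and leaves 0.0 kcal/mol: within the allowance. This step belongs to the 54 steps counted.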